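Let us begin with the frontier orbital energies of the two molecules, and for those you need the structures in front of you: `C=C/C=C/[c:1]1o[cH:9][cH:7][cH:6]1.CC(=O)/[CH:8]=[CH:2]/Cl>>C=C/C=C/[C@:1]12O[C@H:9]([CH:7]=[CH:6]1)[C@H:8](C(C)=O)[C@H:2]2Cl`. Partner A is `C=C/C=C/[c:1]1[cH:6][cH:7][cH:9]o1`, which bears C1, C6, C7 and C9, and partner B is `CC(=O)/[CH:8]=[CH:2]/Cl`, which bears C2 and C8. One convention covers the whole case: the setting, unless another is named: electronic energy, ωB97M-V/def2-TZVP//B3LYP-D3(BJ)/def2-SVP, the gas phase, with a barrier measured from the separated molecules. Now, where do the frontier orbitals lie? In the calculation, partner A has the HOMO of partner A at -5.5 eV at B3LYP-D3(BJ)/def2-SVP and the LUMO of partner A at -1.5 eV at B3LYP-D3(BJ)/def2-SVP. Partner B comes with the HOMO of partner B at -7.1 eV at B3LYP-D3(BJ)/def2-SVP and the LUMO of partner B at -1.9 eV at B3LYP-D3(BJ)/def2-SVP. Which filled orbital faces the closer empty one? The gap from the HOMO of partner B to the LUMO of partner A at B3LYP-D3(BJ)/def2-SVP, 5.6 eV, is larger than the gap from the HOMO of partner A to the LUMO of partner B at B3LYP-D3(BJ)/def2-SVP, 3.6 eV.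

Now read the drawing with me. As drawn, from left to right, this step is a Diels-Alder reaction. Two new bonds form, C1-C2 and C9-C8. C6-C7 rises to a double bond. C1-C6 drops to a single bond, C7-C9 drops to a single bond, and C2-C8 drops to a single bond. What sits on these atoms? C1 carries the side chain with its two double bonds, C2 the chlorine and C8 the acetyl group, while C9 bears a hydrogen. C1 and C9 are both bonded to the ring oxygen. That leaves you with some open questions. How long are the new bonds at the saddle point? How far has each come? Which partner gives up electrons, and what does it cost to bend each one into shape?

Take the saddle point. The reacting atoms form a ring of six atoms there, in an endo shape, and the optimised structure has a single imaginary frequency of 523i cm-1. Its geometry shows lengths of 2.04 Å for C1-C2 and 2.12 Å for C9-C8 at the transition state. The charges are IAO charges and the bond orders are of Wiberg's kind, in the IAO basis, at B3LYP-D3(BJ)/def2-SVP. For the new bonds, you find a C1-C2 bond order of 0.49 at the transition state and a C9-C8 bond order of 0.44. How far is that along the way? C1-C2 has made 53% of its change in bond order, and C9-C8 has made 48% of its change in bond order. Where does this put the saddle point between the two ends? The saddle point is central, and the path has a single stage.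

Who gives electrons? Partner A has given up 0.19 e of charge at the transition state, and partner B has taken up 0.19 e of charge at the transition state.

How high is the climb, then? The calculation arrives at a barrier of 21.4 kcal/mol at ωB97M-V/def2-TZVP//B3LYP-D3(BJ)/def2-SVP in the gas phase, in electronic energy, above the separated molecules. And the price of bending the partners? The 28.1 kcal/mol of electronic energy to distort partner A, the 20.2 kcal/mol of electronic energy to distort partner B and the electronic interaction energy of -27.6 kcal/mol between them add up to the barrier of 20.7 kcal/mol in electronic energy above the separated molecules at B3LYP-D3(BJ)/def2-SVP in the gas phase.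

Where does the step end? You arrive at a -9.2 kcal/mol reaction energy at ωB97M-V/def2-TZVP//B3LYP-D3(BJ)/def2-SVP in the gas phase, in electronic energy, between the separate, relaxed molecules of the two sides.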